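`CC[C:3]#[N+:6][CH2-:8].COc1ccc([C:9]#[CH:7])cc1`

On one side of every member stands the same molecule, `[CH2-:8][N+:6]#[C:3]CC`. Its C3 bears an ethyl group and is triple-bonded to N6, which carries the formal positive charge. N6 is also joined to C8, a methylene end with the formal negative charge. On the other side stands a terminal alkyne. Its C7 bears hydrogen, and its C9 bears the group that varies. In the 4-methoxyphenyl member this partner is `C#Cc1ccc(OC)cc1`, and the whole reaction as drawn is `CC[C:3]#[N+:6][CH2-:8].COc1ccc([C:9]#[CH:7])cc1>>CC[C:3]1=[N:6][CH2:8][CH:7]=[C:9]1c1ccc(OC)cc1`.

Which bonds must change? Two bonds form: C3-C9 and C8-C7. The product `CC[C:3]1=[N:6][CH2:8][CH:7]=[C:9]1c1ccc(OC)cc1` holds a five-membered ring with one nitrogen in it. In that ring the varying group stays on C9, next to C3.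

What differs from member to member? Only the group on C9, and it sits directly on a reacting atom. Two members put an aromatic ring carbon there. In the 4-methoxyphenyl member, the ring carries its methoxy group on the carbon opposite the one joined to C9, and `[CH:7]#[C:9]c1ccc([N+](=O)[O-])cc1` has a nitro group in that same place. The other two put a saturated centre bearing three methyl groups on C9. That centre is carbon in the tert-butyl partner `C#CC(C)(C)C` and silicon in the trimethylsilyl partner `C#C[Si](C)(C)C`.

How high should each barrier be? The forecaster reasoned that groups pulling electron density out of the alkyne should lower the barrier. It argued that groups pushing density in, or packing atoms near C9, should raise it. The 4-nitrophenyl group should give the lowest barrier of the four. The forecaster reasoned that this group would lower the empty orbital of the alkyne strongly, and that it would stabilize the charge building at C9. The 4-methoxyphenyl group should come second, with its ring conjugated to the triple bond. The trimethylsilyl group should come third, with some acceptor character from its low-lying empty orbitals. Its long bond to C9 should also keep the methyl groups away from the forming bond. The tert-butyl group should give the highest barrier. The forecaster reasoned that this group would offer no conjugation, and that it would pack three methyl groups close to C9.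

What energies should the comparison use? The setting, unless another is named: electronic energy, ωB97M-V/def2-TZVP//B3LYP-D3(BJ)/def2-SVP, the gas phase, with a barrier measured from the separated molecules.

The four barriers come next. The blind forecast that the barriers would rise in the order the 4-nitrophenyl member, the 4-methoxyphenyl member, the trimethylsilyl member and the tert-butyl member does not hold: in rising order of the barrier in electronic energy above the separated molecules at ωB97M-V/def2-TZVP//B3LYP-D3(BJ)/def2-SVP in the gas phase: the 4-nitrophenyl member, 4.8 kcal/mol, and the trimethylsilyl member, 5.4 kcal/mol, about the same; the 4-methoxyphenyl member, 7.9 kcal/mol, and the tert-butyl member, 8.2 kcal/mol, about the same. The calculation gives a range of 3.4 kcal/mol between the lowest and the highest value of the barrier in electronic energy above the separated molecules at ωB97M-V/def2-TZVP//B3LYP-D3(BJ)/def2-SVP in the gas phase in the series.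

What does the whole reaction look like in each member? The ring closure comes with a reaction energy for the 4-methoxyphenyl member of -95.5 kcal/mol in electronic energy between the separate, relaxed molecules of the two sides at ωB97M-V/def2-TZVP//B3LYP-D3(BJ)/def2-SVP in the gas phase. Beside it stands a reaction energy for the tert-butyl member of -94.0 kcal/mol in electronic energy between the separate, relaxed molecules of the two sides at ωB97M-V/def2-TZVP//B3LYP-D3(BJ)/def2-SVP in the gas phase. Next comes a reaction energy for the trimethylsilyl member of -89.9 kcal/mol in electronic energy between the separate, relaxed molecules of the two sides at ωB97M-V/def2-TZVP//B3LYP-D3(BJ)/def2-SVP in the gas phase. The set is completed by a reaction energy for the 4-nitrophenyl member of -96.5 kcal/mol in electronic energy between the separate, relaxed molecules of the two sides at ωB97M-V/def2-TZVP//B3LYP-D3(BJ)/def2-SVP in the gas phase.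

Does the reaction energy go along with the barrier here?

Among the four members, in two of the three pairs that differ in both, the lower barrier in electronic energy above the separated molecules at ωB97M-V/def2-TZVP//B3LYP-D3(BJ)/def2-SVP in the gas phase goes with the higher reaction energy between the separate, relaxed molecules of the two sides, in the other one with the lower: the two do not go one way together; in one further pair the barrier differs though the reaction energy does not.

Now to the lengths of the two new bonds at the transition state. Take C3-C9. In rising order of the length of C3-C9 at the transition state: the 4-methoxyphenyl member, 2.47 Å; the tert-butyl member, 2.56 Å, and the 4-nitrophenyl member, 2.57 Å, about the same; the trimethylsilyl member, 2.61 Å.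

Does the C3-C9 distance go along with the barrier?

Among the four members, in every pair that differs in both, the lower barrier in electronic energy above the separated molecules at ωB97M-V/def2-TZVP//B3LYP-D3(BJ)/def2-SVP in the gas phase goes with the longer C3-C9 distance at the transition state; in one further pair the barrier differs though that distance does not.

The other new bond is C8-C7. In rising order of the length of C8-C7 at the transition state: the trimethylsilyl member, 2.35 Å; the tert-butyl member, 2.41 Å, and the 4-nitrophenyl member, 2.43 Å, about the same; the 4-methoxyphenyl member, 2.49 Å.

And does the C8-C7 distance go along with the barrier?

Among the four members, in every pair that differs in both, the lower barrier in electronic energy above the separated molecules at ωB97M-V/def2-TZVP//B3LYP-D3(BJ)/def2-SVP in the gas phase goes with the shorter C8-C7 distance at the transition state; in one further pair the barrier differs though that distance does not.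

Bond orders are Wiberg bond orders in the IAO basis, at B3LYP-D3(BJ)/def2-SVP. The transition state is early in all four members. Member by member, the two new bonds stand as follows. C3-C9 has made 16% of its change in bond order at the transition state of the 4-methoxyphenyl member, and C8-C7 has made 21% of its change in bond order. C3-C9 has made 18% of its change in bond order at the transition state of the tert-butyl member, and C8-C7 has made 22% of its change in bond order. For this tert-butyl case the calculation adds that C8-C7 and C3-C9 are about equally far along at the transition state of the tert-butyl member. C3-C9 has made 16% of its change in bond order at the transition state of the trimethylsilyl member, and C8-C7 has made 23% of its change in bond order. C3-C9 has made 12% of its change in bond order at the transition state of the 4-nitrophenyl member, and C8-C7 has made 22% of its change in bond order.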